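For the step `O=C1N2[C@@H](C/C1=C\N(C)C)C(=O)N([C@@H](C)c1ccccc1)[C@@H]2[N:3](C)C.[CH3:8][Br:6]>>O=C1/C(=C/N(C)C)C[C@@H]2N1[C@H](N([C@H](c1ccccc1)C)C2=O)[N+:3](C)([CH3:8])C.[Br-:6]`, how high is the barrier, and how long are N3-C8 and C8-Br6 at the saddle?

At first sight the forecaster reasoned that the lone pair on N3 would attack C8 from the back and would displace bromide in one concerted substitution. The forecaster expected two neutral partners to give a separated ammonium and bromide pair, and it reasoned that nothing around them would ease that developing charge. The forecaster argued that the electron-withdrawing amide nitrogen nearby should make N3 a weaker nucleophile than a simple trialkylamine. The forecaster assumed that the branched carbon on N3 would hinder the approach of the methyl group, and it concluded that both effects should raise the barrier. Against this, the forecaster reasoned that the large polarizable substrate should stabilise the growing positive charge and the departing bromide, and that this should offset part of the penalty. The forecaster judged that bromide would leave well. For the transition state, the forecaster expected C8-Br6 to be clearly stretched. It thought that N3-C8 would be somewhat long for a small amine, since the surroundings of N3 should keep the methyl group slightly further away.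

The step is a displacement of halide from an alkyl halide by a tertiary amine. Both geometries and energies come from the neural network potential OrbMol v2. The scale is gas-phase free energy (low modes treated after Grimme, 298 K, 1 atm), from the partners' complex, unless said otherwise.

The calculation gives the step a barrier that comes to 32.5 kcal/mol. The blind guess of 23.0 kcal/mol for the barrier turned out 9.5 kcal/mol too low. The barrier is that of a single initial conformer.

The methyl carbon comes next. The optimised structure shows an angle N3-C8-Br6 of 176° in the transition state. Bond orders (Wiberg) and charges are those of GFN2-xTB. The saddle point carries N3-C8 with a bond order of 0.37 in the transition state and C8-Br6 with a bond order of 0.58.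

The new bond is N3-C8. The product has N3-C8 of length 1.49 Å at the product end of the path, and the saddle point has N3-C8 at 1.95 Å in the transition structure. The forecast of 2.05 Å for N3-C8 lay 0.10 Å too long.

The bond that breaks is C8-Br6. The reactant has C8-Br6 at 1.94 Å at the reactant end, and the saddle point has C8-Br6 measuring 2.45 Å in the transition state. The guess of 2.50 Å for C8-Br6 ended up 0.05 Å too long. The potential imitates ωB97M-V with def2-TZVPD.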